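The task is to follow the step below from its drawn structures along its path, and to state where its transition state lies and how high it stands.

The reaction as drawn is `C[Si:7]Cl.CC(C)(C)[SiH:3](C)C>>CC(C)(C)[Si:3](C)(C)[Si@@H:7](C)Cl`. In `C[Si:7]Cl`, Si7 carries two groups, a methyl group and a chlorine atom, and it carries no hydrogen. In the partner `CC(C)(C)[SiH:3](C)C`, Si3 carries four groups: H3, two methyl groups and a tert-butyl group. On the left side of the arrow, Si7 has no bond to Si3 and no bond to H3. In the drawn product `CC(C)(C)[Si:3](C)(C)[Si@@H:7](C)Cl`, Si7 carries the methyl group, the chlorine atom, the former H3 and Si3, while Si3 keeps its two methyl groups and its tert-butyl group.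

The step drawn here, read from left to right, is an insertion of a silylene into the Si-H bond of a hydrosilane. The silylene in this step bears a chlorine atom on its silicon.

Setting the two sides of the arrow against each other gives the bonds that change. Si7-Si3 forms, a new bond between the two silicon atoms. Si7-H3 forms as well. Si3-H3 breaks. So H3 moves from Si3 to Si7, and two bonds form while one breaks.

In what comes, energies are given in electronic energy at B3LYP-D3(BJ)/def2-SVP in the gas phase and a barrier is counted from the complex of the two partners, unless something else is named. Further, by bond order is meant the Wiberg bond order in the IAO basis. The path has a single stage.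

The atoms to look at are Si7, Si3 and H3, and in the computed path, at 26% of the stretch of the path in which the bonds change, the electronic energy at B3LYP-D3(BJ)/def2-SVP in the gas phase is 9.9 kcal/mol above the complex of the two partners, with Si7-Si3 at 2.65 Å (bond order 0.33), Si7-H3 at 1.78 Å (0.39), Si3-H3 at 1.59 Å (0.54).

Where does the transition state lie? The transition state lies at 53% of the stretch of the path in which the bonds change.

How far have Si7-Si3, Si7-H3 and Si3-H3 come on average at that transition state? Early or late is judged here by the bond orders: on average the three forming and breaking bonds have come 51% of their way at the transition state (early under 40%, late over 60%), which makes it central; the place on the way, in per cent of the stretch, is a second measure.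

How high is the transition state? The calculation gives a barrier of 13.3 kcal/mol above the complex of the two partners, in electronic energy at B3LYP-D3(BJ)/def2-SVP in the gas phase. Beside it stands a barrier of 9.5 kcal/mol above the complex of the two partners, in electronic energy at ωB97M-V/def2-TZVP//B3LYP-D3(BJ)/def2-SVP in the gas phase.

The bond to look at next is Si3-H3, the one that breaks, and at 97% of the stretch of the path in which the bonds change, the electronic energy at B3LYP-D3(BJ)/def2-SVP in the gas phase is 1.2 kcal/mol below the complex of the two partners, with Si7-Si3 at 2.36 Å (bond order 0.86), Si7-H3 at 1.53 Å (0.88), Si3-H3 at 2.42 Å (0.04). From the point at 97% of that stretch the energy has 32.5 kcal/mol yet to fall to the minimum at the product end of the path. The step has a -33.7 kcal/mol reaction energy between the minima at the two ends of the path, in electronic energy at B3LYP-D3(BJ)/def2-SVP in the gas phase.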